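Notes for later: one step, two partners. One partner is `[CH2:6]=[NH+:9][CH2-:2]`. N9 sits in the middle with a hydrogen and two carbons on it. C6 is a methylene end double-bonded to N9, and C2 is a methylene end joined to N9 by a single bond. The formal charges as drawn are plus on N9 and minus on C2. Neither carbon end bears a substituent. The other partner is `CC(=O)OC[C:5]#[C:1]C`. C1 and C5 are the two ends of the triple bond, and neither has a hydrogen. C1 carries a methyl group. C5 carries a methylene, and that methylene holds the oxygen of the ester group. So the two ends of the triple bond bear different groups.

The whole step as drawn: `[CH2:6]=[NH+:9][CH2-:2].CC(=O)OC[C:5]#[C:1]C>>CC(=O)OC[C:5]1=[C:1](C)[CH2:6][NH:9][CH2:2]1`.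

As drawn, from left to right, this step is a 1,3-dipolar cycloaddition of an azomethine ylide to an alkyne.

Reading the labels across the arrow, C6 is bonded to C1 and C2 is bonded to C5 on the product side, so C6-C1 and C2-C5 are the two bonds that form. C1-C5 is drawn double on the product side, and C6-N9 drops to a single bond. The new ring holds five atoms: C1, C5, C2, N9 and C6. N9 still has its hydrogen and is neutral as drawn. The methyl group stays on C1 and the methylene with the ester group stays on C5, so these two groups sit on the two carbons of the ring double bond. Nothing in the ester group changes as drawn.

Conventions for everything below: unless the sentence names something else, read every energy as electronic energy at B3LYP-D3(BJ)/def2-SVP in the gas phase and every barrier as measured from the complex of the two partners. Bond orders are Wiberg bond orders in the IAO basis.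

The bonds to look at along the path are C6-C1 and C2-C5. 25% into the stretch of the path in which the bonds change, the electronic energy at B3LYP-D3(BJ)/def2-SVP in the gas phase stands at 11.3 kcal/mol above the complex of the two partners; C6-C1 is 2.56 Å long (bond order 0.16), C2-C5 is 2.59 Å long (0.15).

Where does the transition state lie? 30% of the stretch of the path in which the bonds change lies before the transition state.

How high does it stand? The calculation finds an 11.4 kcal/mol barrier in electronic energy above the complex of the two partners at B3LYP-D3(BJ)/def2-SVP in the gas phase. Right beside it stands a 10.0 kcal/mol barrier in electronic energy above the complex of the two partners at ωB97M-V/def2-TZVP//B3LYP-D3(BJ)/def2-SVP in the gas phase.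

How far have the two forming bonds come at that point? Early or late is judged here by the bond orders: on average the two forming bonds have come 19% of their way at the transition state (early under 40%, late over 60%), which makes it early; the place on the way, in per cent of the stretch, is a second measure. The path has a single stage.

Next stop: the same pairs of atoms, C6 with C1 and C2 with C5. 99% into the stretch of the path in which the bonds change, the electronic energy at B3LYP-D3(BJ)/def2-SVP in the gas phase stands at 53.7 kcal/mol below the complex of the two partners; C6-C1 is 1.56 Å long (bond order 0.97), C2-C5 is 1.60 Å long (0.95). At 99% of that stretch the path is not yet at its end: the energy there lies 17.1 kcal/mol above the minimum at the product end of the path. For the whole step the calculation has a reaction energy that comes to -70.8 kcal/mol in electronic energy between the minima at the two ends of the path at B3LYP-D3(BJ)/def2-SVP in the gas phase.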